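In the reactant `[CH3:7][CH2:5][S@@:3](=[N:1]C(=O)C(F)F)c1ccccc1`, sulfur S3 bears three groups: a phenyl group, an ethyl group and the nitrogen N1, to which it is drawn with a double bond. N1 carries an acyl group, a carbonyl whose carbon is joined to a difluoromethyl group. The ethyl group is bonded to S3 through its methylene carbon C5, and its terminal methyl carbon C7 bears three hydrogens, one of them named H7. The whole change is written `O=C(C(F)F)[N:1]=[S@@:3](c1ccccc1)[CH2:5][CH3:7]>>[CH2:7]=[CH2:5].O=C(C(F)F)[NH:1][S:3]c1ccccc1`. As drawn, from left to right, this step is a syn elimination of a sulfilimine over five centres, the nitrogen taking the beta hydrogen, giving an alkene and a sulfenamide. H7 passes from C7 to N1: H7-C7 breaks and H7-N1 forms. C5-S3 breaks, which detaches the two-carbon unit from sulfur. C7-C5 rises to a double bond. The two-carbon unit leaves as ethene, `[CH2:7]=[CH2:5]`. The other product, `O=C([NH:1][S:3]c1ccccc1)C(F)F`, is the sulfenamide: N1 has three single bonds, to the carbonyl carbon, to S3 and to the former H7, and S3 has two, to N1 and to the phenyl group. The nitrogen-sulfur bond is drawn single in this product. S3 is a stereocentre in the reactant, with its configuration specified in the drawing; in the sulfenamide, with two groups on it, sulfur is no stereocentre. A solvent model enters by single points alone, on the geometries optimised in the gas phase; the barriers told here are electronic energies, all at B3LYP-D3(BJ)/def2-SVP; barriers are heights above the reactant at its lowest located minimum. This step's barrier is 23.0 kcal/mol in the gas phase and 24.1 kcal/mol in a conductor-like polarizable continuum model of toluene: a change of +1.1 kcal/mol. In the class as counted, 75 steps, eight of ten shifts lie from +0.7 kcal/mol to +2.5 kcal/mol, around a median of +1.7 kcal/mol; this step belongs to those counted and lies within that span. When a further step of the class is taken up, the class's rule gives that step's barrier in the conductor-like model of toluene as the one in the gas phase plus 1.7 kcal/mol, in most cases within 1.0 kcal/mol, the farthest that the span runs from its median; what the margin covers is the shift's spread among the counted steps, not a model's error; at 1.0 kcal/mol the margin is over half of the median's 1.7 kcal/mol: the rule says which way the barrier shifts rather than how far. Taking this step as the case, 23.0 kcal/mol plus 1.7 kcal/mol is 24.7 kcal/mol, and the calculation in the conductor-like model of toluene has 24.1 kcal/mol; the gap, 0.6 kcal/mol, lies inside the margin; without the 1.7 kcal/mol of the rule the gap is 1.1 kcal/mol.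

How often such an estimate holds was counted on some computed cases of the class; for further cases it may hold less often.

This step's gas-phase barrier is better taken from ωB97M-V/def2-TZVP, which on the same geometries gives 34.0 kcal/mol.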